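The reactant `CC(=O)N(C)C[CH2:5][C:4](=O)[N:2]=[N+:1]=[N-:6]` carries its reacting atoms at one end of an open chain, and no ring is present. The carbonyl carbon C4 bears a doubly bonded oxygen, the methylene carbon C5 and the azide nitrogen N2. The azide group is the chain of three nitrogens N2, N1 and N6, with a formal positive charge on N1 and a formal negative charge on the terminal N6. Next to C5 stands a second methylene group, and that group is bonded to the nitrogen of a tertiary amide, which also bears a methyl group and an acetyl group. As drawn, the step is `CC(=O)N(C)C[CH2:5][C:4](=O)[N:2]=[N+:1]=[N-:6]>>CC(=O)N(C)C[CH2:5][N:2]=[C:4]=O.[N:1]#[N:6]`. As drawn, from left to right, this step is a Curtius rearrangement. One molecule gives two. Two bonds break, C5-C4 and N2-N1, and one bond forms, C5-N2, so C5 leaves C4 and attaches to N2. In the same step C4-N2 rises to a double bond and N1-N6 rises to a triple bond. N1 and N6 depart as dinitrogen, `N#N`, a neutral molecule that carries neither of the formal charges of the azide group. What remains is the isocyanate `CC(=O)N(C)C[CH2:5][N:2]=[C:4]=O`: N2 now bears C5 and a double bond to C4, and C4 bears two double bonds, one to N2 and one to its oxygen. C5 keeps its two hydrogens. The amide group, with its methyl and acetyl groups, and the second methylene group are the same on both sides of the arrow, and no bond to them changes. The geometries come from B3LYP-D3(BJ)/def2-SVP; the barriers, electronic energies in the gas phase, count from the reactant at its lowest located minimum. At B3LYP/def2-SVP this step's barrier is 36.9 kcal/mol, at B3LYP-D3(BJ)/def2-SVP 36.5 kcal/mol: a move by -0.4 kcal/mol. That move has a median of +0.3 kcal/mol in its class (203 steps computed alike) and runs from -0.2 kcal/mol to +0.6 kcal/mol in eight of ten: this step lies under the lower end of that span. The class's median move, +0.3 kcal/mol, is small: what counts on a next step of this class computed alike is the allowance: the barrier at B3LYP/def2-SVP with the median added came within 0.5 kcal/mol of the barrier at B3LYP-D3(BJ)/def2-SVP in eight of ten or more of these steps. Held against this step: the sum, 37.2 kcal/mol, lies 0.7 kcal/mol from the barrier at B3LYP-D3(BJ)/def2-SVP, 36.5 kcal/mol: outside the allowance. This step's barrier is better taken from ωB97M-V/def2-TZVP, which on the same geometries gives 28.6 kcal/mol.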